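Start with what sits on the reacting atoms. The azide `N#Cc1ccc([N:6]=[N+:1]=[N-:3])cc1` carries its three nitrogens on a benzene ring, and a cyano group stands at the opposite end of that ring. N6 is the nitrogen bonded to the ring, N1 is the central nitrogen with the formal positive charge, and N3 is the terminal nitrogen with the formal negative charge. The alkene `[CH2:9]=[CH:7]COC` is an allyl methyl ether. C7 is the inner alkene carbon and bears the methoxymethyl group, while C9 is the unsubstituted methylene end.

With the labels in place the whole reaction is `N#Cc1ccc([N:6]=[N+:1]=[N-:3])cc1.COC[CH:7]=[CH2:9]>>COC[C@@H:7]1[N:6](c2ccc(C#N)cc2)[N:1]=[N:3][CH2:9]1`. Two bonds form. N6-C7 forms between the aryl-bearing nitrogen and the substituted carbon, and N3-C9 forms between the terminal nitrogen and the methylene end. C7-C9 and N1-N6 each drop to a single bond. The product `COC[C@H:7]1[CH2:9][N:3]=[N:1][N:6]1c1ccc(C#N)cc1` contains a ring made of three nitrogens and two carbons, and C7 becomes a stereocentre in it. At the transition state the reacting atoms form a ring of five atoms.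

That leaves several questions for a chemist who wants to know what this cycloaddition costs. Does the path have a stop between the two bond formations? Where on the path is the top of the climb? How long are the two new bonds on the way up, and how long just past the top? How high is the barrier?

On the overall shape of the profile, the path runs in one stage. Two conventions are needed from here on. For the bonding, bond orders are Wiberg bond orders in the IAO basis and charges are IAO charges. For the energy scale, energies are given in electronic energy at B3LYP-D3(BJ)/def2-SVP in the gas phase, unless something else is named, and a barrier is counted from the complex of the two partners.

Now walk along the path from the reactant end and look at the two gaps between nitrogen and carbon. The calculation finds that at 24% of the stretch of the path in which the bonds change the electronic energy at B3LYP-D3(BJ)/def2-SVP in the gas phase is 15.3 kcal/mol above the complex of the two partners, with N6-C7 at 2.39 Å (bond order 0.14), N3-C9 at 2.29 Å (0.18).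

Where is the summit? In the computed profile, the transition state comes at 43% of the stretch of the path in which the bonds change. As a verdict on its position, judged by how far the bond changes have come, the transition state is early.

The next place to look is the stretch right beyond the summit, again at the same two contacts and at the energy. There, at 49% of the stretch of the path in which the bonds change the electronic energy at B3LYP-D3(BJ)/def2-SVP in the gas phase is 17.7 kcal/mol above the complex of the two partners, with N6-C7 at 2.15 Å (bond order 0.36), N3-C9 at 1.99 Å (0.50).

How far along the path does each new bond reach its midpoint? For the bond at the methylene end, N3-C9 is half changed at 49% of the stretch of the path in which the bonds change. For the bond at the substituted carbon, N6-C7 is half changed at 59% of that stretch.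

What remains is the height of the climb itself. The path's own profile yields a barrier in electronic energy above the complex of the two partners at B3LYP-D3(BJ)/def2-SVP in the gas phase that comes to 18.2 kcal/mol. A single-point energy on the same geometries returns a barrier in electronic energy above the complex of the two partners at ωB97M-V/def2-TZVP//B3LYP-D3(BJ)/def2-SVP in the gas phase that comes to 23.0 kcal/mol.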